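Take the drawing and read off, as your opening move, which groups sit at the reacting atoms: `CC(C)(Cl)[C:5]#[CH:2].C[BH:1]C>>CC(C)(Cl)/[CH:5]=[CH:2]/[B:1](C)C`. The step drawn here, read from left to right, is a hydroboration of an alkyne by a free monomeric borane, boron and hydrogen adding to one side over four centres. What do you have on the left? One molecule is the terminal alkyne `[CH:2]#[C:5]C(C)(C)Cl`, whose triple bond runs between C2 and C5; C2 is the end carbon and carries its own hydrogen, while C5 is attached to a carbon bearing a chlorine and two methyl groups. The other molecule is dimethylborane, `C[BH:1]C`, in which B1 holds two methyl groups and the hydrogen H1. And on the right? A single molecule stands there, the alkenylborane `C[B:1](C)/[CH:2]=[CH:5]/C(C)(C)Cl`. Which bonds are new? C2-B1 forms, and C5-H1 forms. Which bond is gone? B1-H1 breaks. C2-C5, triple in the alkyne, is drawn double in the product. Across that double bond, the drawing puts the dimethylboryl group and the chlorine-bearing carbon trans to each other. A reaction energy here is the product side's energy less the reactant side's, taken between the separate, relaxed molecules of the two sides; the class is one in which two molecules become one; everything here is at B3LYP-D3(BJ)/def2-SVP in the gas phase, the geometries and harmonic frequencies too; 298.15 K, every species an ideal gas at 1 atm. This step's reaction energy is -56.7 kcal/mol in electronic energy and -41.1 kcal/mol in free energy: a correction of +15.6 kcal/mol. Two molecules end as one, so free motion has turned into vibration: the entropy term alone comes to +11.6 kcal/mol; zero-point energy and thermal enthalpy make up the other +4.0 kcal/mol of the correction. Over 22,021 computed steps of every class in which two molecules become one (up to 28 non-hydrogen atoms), the corrections have their median at +18.1 kcal/mol; +16.1 kcal/mol to +19.7 kcal/mol holds four in five; so a step of no known class is estimated by its electronic reaction energy plus 18.1 kcal/mol, with 2.0 kcal/mol as the margin. The margin is too narrow for some kinds of joining, though, whose correction is only about 15 kcal/mol. In this one class 104 steps are counted: median correction +15.4 kcal/mol, four fifths of them between +13.8 kcal/mol and +16.6 kcal/mol; this step's own correction lies inside that range. The reaction energy in free energy of a further step of this class is estimated by its electronic reaction energy plus 15.4 kcal/mol, the margin being 1.6 kcal/mol (how far that range reaches from its median); it is the correction's spread that the margin measures: how accurate the reaction energy is at this level is another matter. On this step the coarser rule gives -38.6 kcal/mol against -41.1 kcal/mol computed: 2.5 kcal/mol apart, outside the coarser rule's margin of 2.0 kcal/mol. With the class's median instead, -56.7 kcal/mol plus 15.4 kcal/mol makes -41.3 kcal/mol, 0.2 kcal/mol away from the computed -41.1 kcal/mol, inside the class's margin of 1.6 kcal/mol; here the class's rule comes nearer.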